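The bromo member: `O=[C:2]=[CH:1]Br.FC(F)C[CH:4]=[O:5]>>O=[C:2]1[C@H:1](Br)[C@H:4](CC(F)F)[O:5]1`. The fluoro member: `O=[C:2]=[CH:1]F.FC(F)C[CH:4]=[O:5]>>O=[C:2]1[C@@H:1](F)[C@@H:4](CC(F)F)[O:5]1`.

As drawn, from left to right, either reaction is a [2+2] cycloaddition of a ketene with a carbonyl compound to a beta-lactone.

The single change between the two structures is the halogen on C1: the bromo member carries bromine there, the fluoro member fluorine. In each member C1 also bears one hydrogen and is joined by a double bond to C2, the carbonyl carbon of the ketene. The partner is the same aldehyde in both: its carbonyl carbon C4 is double-bonded to O5 and bears one hydrogen and a methylene group, and that methylene group carries a difluoromethyl group. Two bonds form, C1-C4 and C2-O5, and as drawn no bond breaks. C1-C2 drops to a single bond, and C4-O5 drops to a single bond. The changed halogen stands on C1, an atom that gains a bond, and next to C2, which gains a bond as well. Each product is a lactone with a ring of four atoms, three carbons and one oxygen. In that ring C2 keeps its exocyclic oxygen, C1 holds the halogen and a hydrogen, C4 holds a hydrogen and the difluoroethyl side chain, and O5 links C4 to C2. Each product is drawn as one stereoisomer, with stereocentres at C1 and C4.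

No structure is optimised anew for either level: the geometries are those of B3LYP-D3(BJ)/def2-SVP; gaps of 1.0 kcal/mol or less are left uncalled; the barriers are given in electronic energy, in the gas phase; for either member a barrier is the height above the separated molecules. At M06-2X/def2-TZVP the barrier is 19.5 kcal/mol for the bromo member and 13.0 kcal/mol for the fluoro member: the fluoro member has the lower barrier, by 6.5 kcal/mol. At ωB97M-V/def2-TZVP, the bromo member has a barrier of 18.5 kcal/mol and the fluoro member one of 11.9 kcal/mol; between the two lies a gap of 6.6 kcal/mol, the fluoro member being the lower. From M06-2X/def2-TZVP to ωB97M-V/def2-TZVP the bromo member's barrier moves by -1.0 kcal/mol and the fluoro member's by -1.1 kcal/mol: the gap (the fluoro member's barrier less the bromo member's) goes from -6.5 kcal/mol to -6.6 kcal/mol and so moves by 0.1 kcal/mol. With 461 pairs of 357 reactions of this class counted, 1.0 kcal/mol is the median size of a barrier's move and 0.2 kcal/mol that of a gap's; eight of ten gaps move by 0.6 kcal/mol or less; of the 335 pairs whose gap is called at M06-2X/def2-TZVP, the order at ωB97M-V/def2-TZVP is the same in 322, the reverse in none and too close to call in 13; this pair is one of those counted. Should a further pair of this class come up, the estimate of the gap at ωB97M-V/def2-TZVP is the gap at M06-2X/def2-TZVP, to within 0.6 kcal/mol in eight cases of ten; a barrier by itself moves by 1.0 kcal/mol in the median, at least twice as far as a gap (0.2 kcal/mol); the 0.6 kcal/mol comes from the spread of the gaps' moves and says nothing of the error of either level. For this pair the gap's move is 0.1 kcal/mol: within the 0.6 kcal/mol that covers eight cases of ten; the order of the two holds, with the fluoro member the lower at M06-2X/def2-TZVP as at ωB97M-V/def2-TZVP.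

How often such an estimate holds was counted on some computed cases of the class; for further cases it may hold less often.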